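`C[C:7]1=[CH:4][CH:9]=[C:10](c2ccccc2Cl)[CH2:1][S:6](=O)(=O)[CH2:5]1`

Sulfur S6 carries two oxygens and is bonded to two methylene carbons, C1 and C5. C1 is attached to C10, which bears a chlorophenyl group, and C5 is attached to C7, which bears a methyl group. C4 and C9 complete the ring between C7 and C10. The ring of the reactant has seven members.

The step as drawn is `C[C:7]1=[CH:4][CH:9]=[C:10](c2ccccc2Cl)[CH2:1][S:6](=O)(=O)[CH2:5]1>>C[C:7](/[CH:4]=[CH:9]\[C:10](c1ccccc1Cl)=[CH2:1])=[CH2:5].O=[S:6]=O`. As drawn, from left to right, this step is a cheletropic loss of sulfur dioxide from a 2,7-dihydrothiepine 1,1-dioxide to a hexa-1,3,5-triene whose middle double bond is cis along the chain. Two bonds break, C1-S6 and C5-S6, and S6 leaves with its two oxygens as sulfur dioxide. C1-C10, C4-C9 and C5-C7 rise to double bonds, while C9-C10 and C4-C7 drop to single bonds.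

The forecaster reasoned that S6 would depart through a single transition state in one stage, with the double bonds shifting as it left. The forecaster supposed, probably wrongly, that the chlorophenyl ring on C10 should stabilize the charge or radical character building at the C1 end; that ring sits on the middle carbon of an allyl unit, where it cannot delocalize that character. On that premise, the methyl group on C7 would give much less help at the C5 end. From this the forecaster expected C1-S6 to lengthen ahead of C5-S6. The forecaster reasoned that the departure of a stable neutral sulfur dioxide would keep the barrier down. The forecaster assumed that the conjugated triene would make the step release energy, and that the transition state would be central.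

Barriers are counted from the minimum at the reactant end of the path; unless something else is named they are given in electronic energy, in the gas phase, at B3LYP-D3(BJ)/def2-SVP. The charges are IAO charges and the bond orders are of Wiberg's kind, in the IAO basis. Along the path the atoms to watch are C1, C5 and S6. At 1% of the stretch of the path in which the bonds change the electronic energy at B3LYP-D3(BJ)/def2-SVP in the gas phase is 4.0 kcal/mol above the minimum at the reactant end of the path, with C1-S6 at 1.96 Å (bond order 0.65), C5-S6 at 1.83 Å (0.73).

Where does the transition state lie on the path? The transition state comes at 52% of the stretch of the path in which the bonds change. For the bonds at S6, at 52% of the stretch of the path in which the bonds change the electronic energy at B3LYP-D3(BJ)/def2-SVP in the gas phase is 19.8 kcal/mol above the minimum at the reactant end of the path, with C1-S6 at 2.55 Å (bond order 0.18), C5-S6 at 2.16 Å (0.41). The blind forecast that the transition state would be central does not hold: judged by how far the bond changes have come at the transition state, 62% on average (under 40% early, over 60% late), the transition state is late; the per cent of the stretch says where it lies on the way, which is another measure.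

Do C1-S6 and C5-S6 change together or one after the other? C1-S6 reaches half of its change at 35% of the stretch of the path in which the bonds change, while C5-S6 reaches half of its change at 52% of that stretch. The blind forecast that C1-S6 would change before C5-S6 along the path holds: along the path C5-S6 lags behind C1-S6. As to the shape of the energy profile, the forecast that the path would run in one stage holds: the path runs in one stage.

The climb to the transition state stands at a 36.1 kcal/mol barrier in electronic energy above the minimum at the reactant end of the path at ωB97M-V/def2-TZVP//B3LYP-D3(BJ)/def2-SVP in the gas phase. The energies along the path themselves give a 19.8 kcal/mol barrier in electronic energy above the minimum at the reactant end of the path at B3LYP-D3(BJ)/def2-SVP in the gas phase. The blind forecast of 28.0 kcal/mol for the barrier in electronic energy above the minimum at the reactant end of the path at B3LYP-D3(BJ)/def2-SVP in the gas phase was 8.2 kcal/mol too high.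

The point at 52% of the stretch of the path in which the bonds change is not the path's end: its energy stands 7.7 kcal/mol above the minimum at the product end of the path. The step has a reaction energy of 12.1 kcal/mol in electronic energy between the minima at the two ends of the path at B3LYP-D3(BJ)/def2-SVP in the gas phase. The forecast that the step would release energy does not hold at this level. For steps of this kind the more reliable ωB97M-V/def2-TZVP puts the reaction energy about 10 kcal/mol higher than B3LYP-D3(BJ)/def2-SVP does, which would make it about +22 kcal/mol for this step.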